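`COC(=O)[CH:5]=[N+:1]=[N-:9].Clc1ccccc1C[C:2]#[CH:3]`

Study notes, reactant end of the path: two separate molecules, with C5 and C2 unbonded and N9 and C3 unbonded. As drawn, the step is `COC(=O)[CH:5]=[N+:1]=[N-:9].Clc1ccccc1C[C:2]#[CH:3]>>COC(=O)[C@@H:5]1[N:1]=[N:9][CH:3]=[C:2]1Cc1ccccc1Cl`. The step drawn here, read from left to right, is a 1,3-dipolar cycloaddition of a diazo compound to an alkyne.

Reading the left side, the diazo ester is `COC(=O)[CH:5]=[N+:1]=[N-:9]`. C5 carries the ester group and one hydrogen and is doubly bonded to N1, the central nitrogen with the formal plus charge. N9 is the terminal nitrogen with the formal minus charge. The other partner, `[CH:3]#[C:2]Cc1ccccc1Cl`, is a terminal alkyne: C3 carries the hydrogen, and C2 carries a methylene group that links it to a benzene ring with a chlorine on the neighbouring ring carbon. That ring and its chlorine stand outside the bonds that change.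

Now across the arrow. Two bonds form, C5-C2 and N9-C3, and a five-membered ring closes, running through C5, N1, N9, C3 and C2. C5-N1 drops to a single bond. C2-C3 goes from a triple bond to a double bond inside the ring. N1-N9 is drawn as a double bond on both sides. The ester group stays on C5, the methylene group stays on C2, and C3 keeps its hydrogen. C5 also keeps its hydrogen and is a stereocentre in the product as drawn.

Conventions for these notes: unless the sentence names something else, read every energy as electronic energy at B3LYP-D3(BJ)/def2-SVP in the gas phase and every barrier as measured from the complex of the two partners. Also, by bond order is meant the Wiberg bond order in the IAO basis.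

The atoms to watch on the path are C5 and C2, and N9 and C3. The point at 3% of the stretch of the path in which the bonds change has an electronic energy at B3LYP-D3(BJ)/def2-SVP in the gas phase of 12.9 kcal/mol above the complex of the two partners, with 2.63 Å for C5-C2 (bond order 0.06), 2.50 Å for N9-C3 (0.07).

Where does the transition state lie? The transition state comes at 34% of the stretch of the path in which the bonds change.

How high is that saddle point? The climb comes out as a barrier of 22.0 kcal/mol in electronic energy above the complex of the two partners at B3LYP-D3(BJ)/def2-SVP in the gas phase. Beside it stands a barrier of 24.9 kcal/mol in electronic energy above the complex of the two partners at ωB97M-V/def2-TZVP//B3LYP-D3(BJ)/def2-SVP in the gas phase.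

And where does the saddle point stand on the scale of bond change? Judged by how far the bond changes have come at the transition state, 29% on average (under 40% early, over 60% late), the transition state is early; the per cent of the stretch says where it lies on the way, which is another measure. The path runs in one stage.

What do C5-C2 and N9-C3 look like further along the path? The point at 52% of the stretch of the path in which the bonds change has an electronic energy at B3LYP-D3(BJ)/def2-SVP in the gas phase of 16.9 kcal/mol above the complex of the two partners, with 2.08 Å for C5-C2 (bond order 0.53), 2.02 Å for N9-C3 (0.55). The path goes on beyond the point at 52% of that stretch: the energy there is still 56.1 kcal/mol above the minimum at the product end of the path. The computed step has a reaction energy of -39.2 kcal/mol in electronic energy between the minima at the two ends of the path at B3LYP-D3(BJ)/def2-SVP in the gas phase.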